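The hydrogen member is `O=c1o[cH:4][cH:1][cH:8][c:3]1F.[CH:6]#[CH:5]>>O=C1O[C@H:4]2[CH:1]=[CH:8][C@:3]1(F)[CH:6]=[CH:5]2`, and the methylthio member is `O=c1o[cH:4][cH:1][cH:8][c:3]1F.CS[C:5]#[CH:6]>>CS[C:5]1=[CH:6][C@:3]2(F)C(=O)O[C@H:4]1[CH:1]=[CH:8]2`. The two reactions shown share their class: either one, taken from left to right as drawn, is a Diels-Alder reaction of a 2-pyrone with an alkyne.

The single change between the two structures is the group on C5: hydrogen in the hydrogen member, a methylthio group in the methylthio member. The left-hand side of each reaction holds two molecules, the pyrone with fluorine on C3 and an alkyne with C5 and C6 as its triple-bonded carbons. The right-hand side holds one molecule, a bridged bicycle: C3 and C4 are the bridgeheads, linked through C8 and C1, through C6 and C5, and through the ester group. In both reactions C3-C6 forms and C4-C5 forms. No bond between two atoms is lost. C6-C5 drops to a double bond. Within the pyrone ring, C3-C8 drops to a single bond, C1-C4 drops to a single bond, and C8-C1 rises to a double bond. The methylthio group stands on C5 on both sides, on an atom whose bonds change: on the left-hand side C5 is bonded to C6, and on the right-hand side to C6 and C4.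

Two reaction energies within 1.0 kcal/mol of each other are too close to call; otherwise the more negative one is named as the lower; either member's reaction energy is a difference between the separate, relaxed molecules of the two sides: right-hand side less left-hand side; neither the kind of energy nor the level changes: each number is an electronic reaction energy at B3LYP-D3(BJ)/def2-SVP; the same structures, those optimised in the gas phase, are used in both media. The hydrogen member has a reaction energy of -38.7 kcal/mol in the gas phase, the methylthio member one of -40.6 kcal/mol; the difference comes to 1.9 kcal/mol, and the lower value belongs to the methylthio member. In a conductor-like polarizable continuum model of toluene the hydrogen member shows a reaction energy of -37.6 kcal/mol, the methylthio member one of -39.8 kcal/mol: the methylthio member is lower in reaction energy by 2.2 kcal/mol. The difference, the methylthio member's reaction energy less the hydrogen member's, is itself a reaction energy: that of a formal exchange, the methylthio member's reaction run forwards and the hydrogen member's run backwards. From the gas phase to the conductor-like model of toluene, +1.1 kcal/mol is the shift of the hydrogen member's reaction energy and +0.8 kcal/mol that of the methylthio member's; the difference was -1.9 kcal/mol and becomes -2.2 kcal/mol: a change of 0.3 kcal/mol. The count for this class covers 533 pairs built from 315 reactions: by size, reaction energies shift by 1.1 kcal/mol in the median and differences change by 0.3 kcal/mol; eight in ten differences change by no more than 0.5 kcal/mol; for the 414 pairs that can be ranked in the gas phase, the ranking in the conductor-like model of toluene is the same in 395, reversed in none and too close to call in 19; this pair was itself counted. Given a further pair from this class, the difference in the gas phase serves as the estimate in the conductor-like model of toluene, to within 0.5 kcal/mol eight times out of ten; in 395 of the 414 ranked pairs the lower member stays the same; for a single reaction energy the median shift is 1.1 kcal/mol, two times the difference's 0.3 kcal/mol or more; what is measured is the change of medium, not the error of the continuum model. For this pair the rule is off by 0.3 kcal/mol, a miss within the 0.5 kcal/mol that covers eight pairs in ten; the ranking is the same both times: the methylthio member lies lower in the gas phase and in the conductor-like model of toluene.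

How often such an estimate holds was counted on some computed cases of the class; for further cases it may hold less often.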